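Which bonds change here? Take the step between the ketone, a nitroso piperidinone carrying tert-butyl groups on the ring carbons beside its nitrogen, and an iron dihydride pincer complex: `CC(C)(C)[C@@H]1C[C:7](=[O:3])C[C@H](C(C)(C)C)N1N=O.[FeH2:9]<-1<-2(<-[C-]#[O+])<-[P:6](C(C)C)(CC[NH:8]2CC[P:2]1(C(C)C)C(C)C)C(C)C>>CC(C)(C)[C@@H]1C[C@@H:7]([O-:3])C[C@H](C(C)(C)C)N1N=O.[FeH+:9]<-1<-2(<-[NH:8](CC[P:6]2(C(C)C)C(C)C)CC[P:2]1(C(C)C)C(C)C)<-[C-]#[O+]`. As drawn, C7-H9a forms, and Fe9-H9a breaks. The step is a hydride transfer from iron to a carbonyl carbon, which gives an ion pair. At the start the two molecules form a single complex. The origin of both geometries and energies is a neural network potential named OrbMol v2. At the start Fe9 bears carbon monoxide and an amine pincer with two diisopropylphosphino arms. Ethylene links join N8 to P2 and to P6, and each of those phosphorus atoms bears isopropyl groups. Read the metal off the drawing and you find H9a and H9b both on Fe9 as hydrides, while the ketone carbon C7 carries O3 and sits across the ring from the nitrogen that bears the nitroso group. The complex was taken as a singlet throughout.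

The forecaster saw the drawing, the kind of step, the method and a note on the starting form, but no number. The forecaster took the metal for a low-spin iron dihydride with H9a opposite H9b, and judged that the hydride partner and the donating phosphorus arms and amine made H9a strongly hydridic, with carbon monoxide the lone acceptor. It concluded that the iron would give up H9a readily. It reasoned that the amine hydrogen H8 would hydrogen bond to O3 and polarise the carbonyl, which pointed to an outer-sphere step ending in an alkoxide on a cationic iron. C7 seemed fairly open, as the tert-butyl groups lay at the far ring positions, the nitroso group helped mildly, and the isopropyl groups added only some crowding. Charge separation in the gas phase looked costly, yet the forecaster reckoned that ions in contact, a much stronger hydrogen bond and the vacated iron site leaning toward O3 would repay most of it, leaving a slightly uphill step with a modest barrier. With the end only a little above the start, it placed the saddle point early to central, with H9a stretched a little from the iron and still well away from C7.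

What did the calculation find? OrbMol v2 approximates ωB97M-V/def2-TZVPD; a small network taught at that level on similar steps corrected its electronic energies. Electronic energies hold no zero-point energy, and a hydrogen moves in this step. Barriers count from the starting minimum, in gas-phase electronic energy. The step has a 7.3 kcal/mol barrier. The start is one located arrangement of the partners, in one conformer, which need not be the lowest. The forecast of 11.0 kcal/mol for the barrier lay 3.7 kcal/mol too high. Counted from the start, the final form is 2.3 kcal/mol higher, and for end minus start the guess stood at 3.0 kcal/mol, 0.7 kcal/mol too high.

Where does H9a sit on its way across? C7-H9a is 1.67 Å at the saddle point, and the guess of 1.62 Å for C7-H9a at the saddle point ended up 0.05 Å too short. At the saddle point Fe9-H9a reads 1.67 Å, and for Fe9-H9a at the transition state the guess was 1.65 Å, 0.02 Å too short. What holds the ketone oxygen meanwhile? At the saddle point O3···H8 measures 2.06 Å, while at the transition state N8-H8 measures 1.02 Å. At the saddle point O3-C7 is 1.25 Å. And the rest of the metal? Fe9-H9b is 1.54 Å in the transition state, and Fe9-N8 reads 2.07 Å at the transition state. Fe9-P2 stands at 2.23 Å at the transition state, and at the transition state Fe9-P6 reads 2.20 Å. No bond lengths are given for the start and the end, as too few were checked. Where does the step leave its hydrogens? The drawing leaves it out, but at the end H9a is still held by Fe9 as well. H8 stays on N8, and at the end it holds O3 in an ion pair, and its own move was not followed.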